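Start with what sits on the atoms that react in `[CH:9]#[N+:5][S-:8].CO[C@@H](C)[CH:1]=[O:3]>>CO[C@@H](C)[C@H:1]1[S:8][N:5]=[CH:9][O:3]1`. As drawn, from left to right, this step is a 1,3-dipolar cycloaddition of a nitrile sulfide to a carbonyl group. The nitrile sulfide is a chain of three heavy atoms: C9, N5 and S8. C9 is its carbon end, and it carries one hydrogen beside its triple bond to N5. N5 stands in the middle with a formal positive charge and bears no group of its own. S8 is the other end, with a formal negative charge and a single bond to N5 as its one link. Neither end of this chain carries a carbon group.

The other molecule is an aldehyde. Its carbonyl carbon C1 carries one hydrogen and is double-bonded to O3, and O3 has no other neighbour. The third neighbour of C1 is a stereocentre, drawn with one configuration, which carries a methoxy group, a methyl group and a hydrogen. That branched carbon stands next to the reacting atoms and keeps all its groups, with the same configuration drawn on both sides of the arrow.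

Two bonds form. C9-O3 joins the carbon end of the nitrile sulfide to the carbonyl oxygen. S8-C1 joins the sulfur end to the carbonyl carbon. C9-N5 drops to a double bond, and O3-C1 drops to a single bond. The nitrogen-sulfur bond stays in place, and so do the hydrogens on C9 and C1.

New in the product is a five-membered ring of two carbons, one oxygen, one sulfur and one nitrogen, and the formal charges are gone. C1 now bears sulfur, oxygen, its hydrogen and the side chain, and it is a new stereocentre, drawn with one configuration.

Counted from the separated molecules; in this class two molecules meet at the saddle point; all at B3LYP-D3(BJ)/def2-SVP, geometries and harmonic frequencies too, as ideal gases at 298.15 K and 1 atm each. Added here are the changes in zero-point energy and thermal enthalpy and the entropy term, which is minus the temperature times the change in entropy. The barrier goes from 2.3 kcal/mol in electronic energy to 15.1 kcal/mol in free energy: by +12.8 kcal/mol. Two molecules become one unit at the saddle point, so free motion turns into vibration: the entropy term alone comes to +12.0 kcal/mol. 42 reactions counted for the class: a median correction of +13.8 kcal/mol, four in five between +12.3 kcal/mol and +15.1 kcal/mol; here it lies inside that range. What to try on a further reaction of the class: add 13.8 kcal/mol, allow a margin of 1.5 kcal/mol; at least four cases in five stayed inside that. Here: 2.3 kcal/mol plus 13.8 kcal/mol makes 16.1 kcal/mol, against 15.1 kcal/mol computed: 1.0 kcal/mol apart, inside the margin.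

How often such an estimate holds was counted on some computed cases of the class; for further cases it may hold less often.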